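`C/[CH:7]=[C:1](/C(N)=O)[N:4]=[CH2:3]`

Which bonds have to be made and broken among C7, C1, N4 and C3 in `C/[CH:7]=[C:1](/C(N)=O)[N:4]=[CH2:3]>>C[CH:7]1[CH2:3][N:4]=[C:1]1C(N)=O`? A carbon-carbon bond forms, a carbon-nitrogen single bond becomes a double bond, a carbon-carbon double bond becomes a single bond and a carbon-nitrogen double bond becomes a single bond: this step and the other members of its class, steps that start from one molecule, taken from a public data set and computed anew, share this pattern of bonds. The sorting looks at the changing bonds and at which of them share an atom, at nothing beyond in the molecule; the members hold up to 10 non-hydrogen atoms.

What is the starting molecule? It is an open chain with no ring, and the four reacting atoms stand in a row in the order C7, C1, N4, C3. One double bond joins C7 and C1, a second joins N4 and C3, and the single bond C1-N4 links the two. The molecule is neutral, with no formal charges.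

What sits at the reacting atoms? C7 carries a methyl group and one hydrogen. C1 carries a primary amide group, attached through its carbonyl carbon. N4 carries no hydrogen and is bonded to C1 and C3 alone. C3 is a methylene end with two hydrogens.

What has to happen between these atoms? The new bond C7-C3 joins the two ends of the chain. C7-C1 drops to a single bond, C1-N4 rises to a double bond, and C3-N4 drops to a single bond.

What is new in the product? It holds a four-membered ring with one double bond, between C1 and N4. C1 bears the amide group, C3 is a ring methylene, and C7 is a ring carbon bearing the methyl group and one hydrogen.

The geometries come from B3LYP-D3(BJ)/def2-SVP; the barriers, electronic energies in the gas phase, count from the minimum at the reactant end of the path.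

-1.2 kcal/mol: by so much this step's barrier moves from B3LYP-D3(BJ)/def2-SVP, 44.3 kcal/mol, to ωB97M-V/def2-TZVP, 43.1 kcal/mol. In its class, 289 steps computed alike, the same change comes to -0.8 kcal/mol in the median and to between -3.4 kcal/mol and +0.7 kcal/mol in eight of ten: this step lies inside that span.

The class's median move, -0.8 kcal/mol, is smaller than the allowance, so it is the allowance that counts; for a next step of this class computed alike, add the class's median to its barrier at B3LYP-D3(BJ)/def2-SVP and allow 2.6 kcal/mol either way for the barrier at ωB97M-V/def2-TZVP: in the class itself that held for eight of ten or more of the steps. With nothing added this step's barrier at B3LYP-D3(BJ)/def2-SVP lies 1.2 kcal/mol from the one at ωB97M-V/def2-TZVP; the class's median brings it to 43.5 kcal/mol, which is 0.4 kcal/mol off: within the allowance. This step is itself among the 289 steps counted.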